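`[CH2:7]=[CH:4][CH:3]=[CH2:2].CNC(=O)[CH:6]=[CH2:8]`

Both reactions join the same diene, `[CH2:7]=[CH:4][CH:3]=[CH2:2]`, to an alkene that carries a carbonyl group on C6. One partner is `[CH2:8]=[CH:6]C(=O)NC`, the methylcarbamoyl member, and the other is `[CH2:8]=[CH:6]C=O`, the formyl member. The group on C6 is all that differs. It sits directly on a reacting atom: C6 gains a bond to C2, while C8, which carries only hydrogens, gains a bond to C7. As C2-C6 and C7-C8 form, a ring of six atoms closes, C4-C3 rises to a double bond and C7-C4, C3-C2 and C8-C6 drop to single bonds.

The forecaster reasoned that a formyl carbonyl would have a low-lying empty orbital and would polarize the alkene strongly. In the methylcarbamoyl group, the nitrogen lone pair was thought to donate into the carbonyl and to damp that pull. The forecaster also expected the endo path to favour the formyl member and the methylamino arm to add a small penalty. The forecaster concluded that the formyl member would have the lower barrier, and it guessed a figure for the gap. Unless something else is named, an energy here is an electronic energy at ωB97M-V/def2-TZVP on geometries from B3LYP-D3(BJ)/def2-SVP in the gas phase, and a barrier is counted from the separated molecules. The blind forecast that the formyl member would have the lower barrier holds: the barrier in electronic energy above the separated molecules at ωB97M-V/def2-TZVP//B3LYP-D3(BJ)/def2-SVP in the gas phase for the formyl member, 16.7 kcal/mol, is lower than that for the methylcarbamoyl member, 18.2 kcal/mol. On the size of the gap, the blind forecast of 3.0 kcal/mol for the gap by which the formyl member would lie below the other, both barriers taken in electronic energy above the separated molecules at ωB97M-V/def2-TZVP//B3LYP-D3(BJ)/def2-SVP in the gas phase, came out 1.5 kcal/mol too large, which counts as a hit. With the methylcarbamoyl group on C6 in place of the formyl group, the barrier in electronic energy above the separated molecules at ωB97M-V/def2-TZVP//B3LYP-D3(BJ)/def2-SVP in the gas phase of the methylcarbamoyl member lies 1.5 kcal/mol above that of the formyl member.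

Attention now moves to the transition states. By bond order is meant the Wiberg bond order in the IAO basis, at B3LYP-D3(BJ)/def2-SVP. The transition state is early in both members. The bond to ask about is C2-C6, which forms at the carbon carrying the varied group. In the calculation, the share of its change in bond order that C2-C6 has made at the transition state of the methylcarbamoyl member, 29%, is larger than that at the transition state of the formyl member, 22%. Turning to C7-C8 on the unsubstituted alkene carbon, the two members are about the same in the mean share of their change in bond order that the two forming bonds have made and the share of its change in bond order that C7-C8 has made, all at the transition state. Within the formyl member, at the transition state of the formyl member, C7-C8 is further along than C2-C6. The evenness of the two forming bonds has its own measure, and the synchronicity at the transition state of the formyl member, 0.65, is smaller than that at the transition state of the methylcarbamoyl member, 0.82. For the finished ring, the calculation finds that the reaction energy in electronic energy between the separate, relaxed molecules of the two sides at ωB97M-V/def2-TZVP//B3LYP-D3(BJ)/def2-SVP in the gas phase for the methylcarbamoyl member, -46.6 kcal/mol, is lower than that for the formyl member, -45.3 kcal/mol. Last comes the level of the geometries, where the barrier in electronic energy above the separated molecules at B3LYP-D3(BJ)/def2-SVP in the gas phase for the methylcarbamoyl member, 11.5 kcal/mol, is higher than that for the formyl member, 9.7 kcal/mol.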